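Which bonds have to be made and broken in `C/[CH:2]=[CH:1]\[CH:4]=[CH2:7].CC/[CH:3]=[N:6]/C>>CC[C@@H:3]1[CH2:7][CH:4]=[CH:1][C@H:2](C)[N:6]1C`? C7-C3 is a new bond, and C2-N6 is a new bond. C3-N6 drops to a single bond. C7-C4 and C1-C2 each drop to a single bond, and C4-C1 rises to a double bond. The drawn product carries a ring of six atoms, running through C3, C7, C4, C1, C2 and N6, with an ethyl group on C3, a methyl group on C2 and a methyl group on N6.

As drawn, from left to right, this step is a hetero-Diels-Alder reaction of a diene with a heterodienophile.

At which level was the saddle point located? The saddle point and the minima on both sides were optimised at B3LYP-D3(BJ)/def2-SVP, and every other level named below is a single point on those geometries. At the saddle point the reacting atoms form a ring of six atoms, and the arrangement is exo.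

How high is the barrier at each level? The setting, unless another is named: electronic energy, B3LYP-D3(BJ)/def2-SVP, the gas phase, with a barrier measured from the separated molecules. The geometry's own level gives a barrier of 24.0 kcal/mol at B3LYP-D3(BJ)/def2-SVP in the gas phase, in electronic energy, above the separated molecules. A single point on those geometries yields a barrier of 35.5 kcal/mol at B3LYP/def2-SVP//B3LYP-D3(BJ)/def2-SVP in the gas phase, in electronic energy, above the separated molecules. The remaining single point comes to a barrier of 27.1 kcal/mol at M06-2X/6-311+G(d,p)//B3LYP-D3(BJ)/def2-SVP in the gas phase, in electronic energy, above the separated molecules.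

What does the whole step release or cost at the same levels? The geometry's own level places the product side at a reaction energy of -29.7 kcal/mol at B3LYP-D3(BJ)/def2-SVP in the gas phase, in electronic energy, between the separate, relaxed molecules of the two sides. The first single point yields a reaction energy of -19.4 kcal/mol at B3LYP/def2-SVP//B3LYP-D3(BJ)/def2-SVP in the gas phase, in electronic energy, between the separate, relaxed molecules of the two sides. The second single point gives a reaction energy of -32.4 kcal/mol at M06-2X/6-311+G(d,p)//B3LYP-D3(BJ)/def2-SVP in the gas phase, in electronic energy, between the separate, relaxed molecules of the two sides.

How large is each shift in the barrier against the geometry's own level? The dispersion term comes up for the first of the two single points: at B3LYP-D3(BJ)/def2-SVP, in electronic energy, the D3(BJ) dispersion term lowers the barrier, counted from the separated molecules, by 11.5 kcal/mol. The remaining single point has its own shift: from B3LYP-D3(BJ)/def2-SVP to M06-2X/6-311+G(d,p)//B3LYP-D3(BJ)/def2-SVP the barrier, counted from the separated molecules, rises by 3.1 kcal/mol; both barriers are in electronic energy in the gas phase.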